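`C[C:5]1=[C:9](Br)[CH2:2][S:4](=O)(=O)[CH2:3]1>>C[C:5]([C:9](Br)=[CH2:2])=[CH2:3].O=[S:4]=O` and `C[C:5]1=[C:9](F)[CH2:2][S:4](=O)(=O)[CH2:3]1>>C[C:5]([C:9](F)=[CH2:2])=[CH2:3].O=[S:4]=O`.

Taken from left to right as drawn, the one reaction is a cheletropic loss of sulfur dioxide from a 3-sulfolene to a diene and so is the other.

The single change between the two structures is the halogen atom on C9: bromine in the bromo member, fluorine in the fluoro member. Each left-hand side is one molecule, a five-membered ring with one sulfur atom that bears two oxygen atoms. Around that ring run S4, C2, C9, C5 and C3, and a double bond joins C9 and C5. Each right-hand side is two molecules: sulfur dioxide, which carries S4, and a diene in which C2, C9, C5 and C3 form an open chain. The bonds C2-S4 and C3-S4 are gone. C2-C9 rises to a double bond, C5-C3 rises to a double bond, and C9-C5 drops to a single bond. On both sides the halogen stands on C9, an atom whose bonds change, and on the left-hand side C9 is next to C2, which is bonded to S4.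

The four numbers rest on the structures optimised in the gas phase; the reaction energies compared are electronic ones, from the single level B3LYP-D3(BJ)/def2-SVP; one definition serves both members: right-hand side less left-hand side, taken between the separate, relaxed molecules of the two sides; a difference of 1.0 kcal/mol or less is too close to call; above that, the lower reaction energy is the more negative or less positive one. Taken in the gas phase, the reaction energy is 10.6 kcal/mol in the bromo member's case and 5.1 kcal/mol in the fluoro member's: a difference of 5.5 kcal/mol, and the fluoro member lies lower. The bromo member has a reaction energy of 12.5 kcal/mol in a conductor-like polarizable continuum model of toluene, the fluoro member one of 6.8 kcal/mol: a difference of 5.7 kcal/mol, and the fluoro member lies lower. Run the fluoro member's reaction forwards and the bromo member's backwards, on paper: the energy of that exchange is the fluoro member's reaction energy less the bromo member's. From the gas phase to the conductor-like model of toluene, +1.9 kcal/mol is the shift of the bromo member's reaction energy and +1.7 kcal/mol that of the fluoro member's; the difference was -5.5 kcal/mol and becomes -5.7 kcal/mol: a change of 0.2 kcal/mol. For this class the count runs over 365 pairs, which draw on 285 reactions: one reaction energy shifts by 1.7 kcal/mol and a pair's difference by 0.2 kcal/mol (median sizes); in eight pairs out of ten the difference changes by 0.5 kcal/mol at most; of 269 pairs with a lower member in the gas phase, that member is still the lower in the conductor-like model of toluene in 262, the other one in none, and the call is too close in 7; that count includes this pair. In the case of one more pair from this class, the difference in the conductor-like model of toluene can be put equal to the one in the gas phase, a rule that is off by 0.5 kcal/mol or less eight times out of ten; of the 269 ranked pairs the ranking survives in 262; for a single reaction energy the median shift is 1.7 kcal/mol, two times the difference's 0.2 kcal/mol or more; the counts compare one setting with the other and give no verdict on the continuum model. In this pair the difference changes by 0.2 kcal/mol, within the rule's 0.5 kcal/mol; the ranking is the same both times: the fluoro member lies lower in the gas phase and in the conductor-like model of toluene.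

How often such an estimate holds was counted on some computed cases of the class; for further cases it may hold less often.

The gas-phase reaction energies are better taken from ωB97M-V/def2-TZVP, which on the same geometries gives +19.5 kcal/mol for the bromo member and +15.1 kcal/mol for the fluoro member.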